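How high is the barrier of this step, and which number should I quote for it?

Start with the drawing: `COC(OC)[C:8]#[N+:5][S-:7].CS[CH:4]=[CH2:1]>>COC(OC)[C:8]1=[N:5][S:7][C@@H:4](SC)[CH2:1]1`. C8 carries the dimethoxymethyl group and is bonded to N5, which is bonded to the terminal sulfur S7. On the other partner, C4 carries the methylthio group and C1 is a bare methylene end. The bonds C8-C1 and S7-C4 form, C8-N5 drops from a triple to a double bond, and C1-C4 drops to a single bond. The product holds a five-membered ring.

The step drawn here, read from left to right, is a 1,3-dipolar cycloaddition of a nitrile sulfide to an alkene.

From these structures alone, what would you guess? The forecaster reasoned that the large, polarizable sulfur end and its weak bond to nitrogen would let the dipole distort cheaply into a bent geometry. A small frontier orbital gap to the alkene was expected as well, and the barrier was expected to sit noticeably under those of more ordinary dipoles. The forecaster reasoned that two pi bonds would be traded for two sigma bonds and that the weak dipole would be consumed. A stable cyclic imine should result, and the step should run strongly downhill.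

One convention comes first: energies are given in electronic energy at ωB97M-V/def2-TZVP//B3LYP-D3(BJ)/def2-SVP in the gas phase, unless something else is named, and a barrier is counted from the separated molecules. The calculation arrives at a barrier in electronic energy above the separated molecules at ωB97M-V/def2-TZVP//B3LYP-D3(BJ)/def2-SVP in the gas phase that comes to 7.7 kcal/mol. The blind forecast of 10.0 kcal/mol for the barrier in electronic energy above the separated molecules at ωB97M-V/def2-TZVP//B3LYP-D3(BJ)/def2-SVP in the gas phase lies 2.3 kcal/mol over the calculated value.

Now take the kinds of energy one at a time. Zero-point energy is the vibrational energy that a molecule keeps even at absolute zero. With that term included, the saddle point has a barrier in electronic energy with zero-point energy above the separated molecules at ωB97M-V/def2-TZVP//B3LYP-D3(BJ)/def2-SVP in the gas phase that comes to 8.8 kcal/mol. Enthalpy brings a barrier in enthalpy above the separated molecules at ωB97M-V/def2-TZVP//B3LYP-D3(BJ)/def2-SVP in the gas phase that comes to 8.4 kcal/mol. Free energy is the next kind, and there we meet a barrier in free energy (harmonic, 1 atm) above the separated molecules at ωB97M-V/def2-TZVP//B3LYP-D3(BJ)/def2-SVP in the gas phase that comes to 21.7 kcal/mol. Treating the low modes after Grimme leaves a barrier in free energy (low modes after Grimme, 1 atm) above the separated molecules at ωB97M-V/def2-TZVP//B3LYP-D3(BJ)/def2-SVP in the gas phase that comes to 22.3 kcal/mol. Changing the standard state gives a barrier in free energy (low modes after Grimme, 1 M) above the separated molecules at ωB97M-V/def2-TZVP//B3LYP-D3(BJ)/def2-SVP in the gas phase that comes to 20.4 kcal/mol.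

So far every count began at the separated molecules. The two partners can also form a complex, and this minimum is a starting point of its own. Counting from it, the calculation has a barrier in electronic energy above the complex of the two partners at ωB97M-V/def2-TZVP//B3LYP-D3(BJ)/def2-SVP in the gas phase that comes to 13.5 kcal/mol. The free-energy count from the same complex is a barrier in free energy (low modes after Grimme, 1 M) above the complex of the two partners at ωB97M-V/def2-TZVP//B3LYP-D3(BJ)/def2-SVP in the gas phase that comes to 15.0 kcal/mol.

Last comes where the step leads. The path has a reaction energy of -48.7 kcal/mol in electronic energy between the minima at the two ends of the path at ωB97M-V/def2-TZVP//B3LYP-D3(BJ)/def2-SVP in the gas phase. The step also has a reaction energy of -56.0 kcal/mol in electronic energy between the separate, relaxed molecules of the two sides at ωB97M-V/def2-TZVP//B3LYP-D3(BJ)/def2-SVP in the gas phase. The blind forecast of -50.0 kcal/mol for the reaction energy in electronic energy between the separate, relaxed molecules of the two sides at ωB97M-V/def2-TZVP//B3LYP-D3(BJ)/def2-SVP in the gas phase lies 6.0 kcal/mol over the calculated value.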